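`C[O:8][C:4](=O)/[C:5](C)=[CH:9]\C`

Four atoms carry the whole change in this step: O8, C4, C5 and C9, which at the saddle point form a ring of four atoms. In the reactant `C[O:8][C:4](=O)/[C:5](C)=[CH:9]\C` the methoxy oxygen O8 is bonded to the carbonyl carbon C4, C4 is bonded to C5, and C5 is joined to C9 by the drawn double bond. In the product `C[O:8][CH:9](C)[C:5](C)=[C:4]=O` the methoxy group stands on C9, and C4 is left with only two neighbours, its oxygen and C5. Read off the two structures, C9-O8 forms and C4-O8 breaks. C5-C9 drops to a single bond, while C4-C5 rises to a double bond. The methoxy group thus passes from one end of the three-carbon chain C4, C5, C9 to the other, and an unsaturated ester becomes a ketene that bears an ether group.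

The saddle point and the minima on both sides of it were optimised at B3LYP-D3(BJ)/def2-SVP in the gas phase; the two other levels considered here are single points on those same structures. Two questions are open. How high is the barrier of such a shift? And how much does that number move when the level is changed while the structures are kept?

On the convention: unless something else is named, an energy here is an electronic energy at B3LYP-D3(BJ)/def2-SVP in the gas phase, and a barrier is counted from the minimum at the reactant end of the path.

The shifts are taken before the absolute values. For the one alternative, going from B3LYP-D3(BJ)/def2-SVP to M06-2X/def2-TZVP//B3LYP-D3(BJ)/def2-SVP, in electronic energy in the gas phase, raises the barrier, counted from the minimum at the reactant end of the path, by 4.3 kcal/mol. For the other, going from B3LYP-D3(BJ)/def2-SVP to ωB97M-V/def2-TZVP//B3LYP-D3(BJ)/def2-SVP, in electronic energy in the gas phase, raises the barrier, counted from the minimum at the reactant end of the path, by 1.4 kcal/mol. What is shown by these two statements concerns this one saddle point and these levels, and nothing beyond them.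

With the levels in the same order, the barrier in electronic energy above the minimum at the reactant end of the path in the gas phase, always with the saddle point and the minima on both sides as optimised at B3LYP-D3(BJ)/def2-SVP, comes to 63.2 kcal/mol at B3LYP-D3(BJ)/def2-SVP, 67.4 kcal/mol at M06-2X/def2-TZVP and 64.6 kcal/mol at ωB97M-V/def2-TZVP.

There remains the question of where the ketene lies relative to the ester. At the level of the optimisation, the two ends of the path are separated by a reaction energy in electronic energy between the minima at the two ends of the path at B3LYP-D3(BJ)/def2-SVP in the gas phase that comes to 28.4 kcal/mol. The single points on the same minima yield a reaction energy in electronic energy between the minima at the two ends of the path at M06-2X/def2-TZVP//B3LYP-D3(BJ)/def2-SVP in the gas phase that comes to 25.7 kcal/mol. The third level returns a reaction energy in electronic energy between the minima at the two ends of the path at ωB97M-V/def2-TZVP//B3LYP-D3(BJ)/def2-SVP in the gas phase that comes to 26.6 kcal/mol.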